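`C/[C:2]([C:7](c1ccccc1)=[CH2:6])=[CH:9]/[CH3:5]`

Look first at what sits where in the drawing. C7 carries a phenyl ring and is double-bonded to C6, a bare methylene end. C2 carries a methyl group and joins C7 to C9. C9 carries C5, a methyl carbon, and one of the hydrogens on C5 is named H5. Here is the step as drawn: `C/[C:2]([C:7](c1ccccc1)=[CH2:6])=[CH:9]/[CH3:5]>>C/[C:2](=[C:7](\c1ccccc1)[CH3:6])[CH:9]=[CH2:5]`. As drawn, from left to right, this step is a [1,5]-sigmatropic hydrogen shift.

What has to change? Compare the two sides and you can read it off. The H5-C5 bond breaks and the H5-C6 bond forms. C5-C9 rises to a double bond, C9-C2 drops to a single bond, C2-C7 rises to a double bond and C7-C6 drops to a single bond.

Before any calculation, what would you say? Here is how a forecaster reasoned from the structures alone. The forecaster reasoned that H5 would be shared between C5 and C6 at the transition state, with both partial bonds of comparable length. It expected neither bond change to run ahead of the other. The path should pass through a single stage. The forecaster argued that the phenyl ring on C7 would lose part of its conjugation in the product, so the step should be about thermoneutral or slightly uphill. That should place the transition state near the middle of the path. The forecaster assumed that a hydrogen leaving the primary carbon C5 would get no special stabilization. The barrier should be that of an unassisted shift, with the groups moving it only modestly.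

Two conventions come before you walk the path. Unless something else is named, an energy here is an electronic energy at B3LYP-D3(BJ)/def2-SVP in the gas phase and a barrier is counted from the minimum at the reactant end of the path. The bond orders are of Wiberg's kind, in the IAO basis and the charges are IAO charges.

Start with H5 and its distances to C5 and C6. 4% into the stretch of the path in which the bonds change, the electronic energy at B3LYP-D3(BJ)/def2-SVP in the gas phase stands at 16.0 kcal/mol above the minimum at the reactant end of the path; H5-C6 is 2.01 Å long (bond order 0.05), H5-C5 is 1.11 Å long (0.90).

Where does the transition state lie? 49% of the stretch of the path in which the bonds change lies before the transition state.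

How high is it? The calculation gives a 40.1 kcal/mol barrier above the minimum at the reactant end of the path, in electronic energy at ωB97M-V/def2-TZVP//B3LYP-D3(BJ)/def2-SVP in the gas phase. Beside it stands a 35.6 kcal/mol barrier above the minimum at the reactant end of the path, in electronic energy at B3LYP-D3(BJ)/def2-SVP in the gas phase. The blind forecast of 34.0 kcal/mol for the barrier in electronic energy above the minimum at the reactant end of the path at B3LYP-D3(BJ)/def2-SVP in the gas phase turned out 1.6 kcal/mol too low, which counts as a hit. The blind forecast that the transition state would be central holds: at the transition state the two forming and breaking bonds stand, on average, at 51% of their change in bond order; under 40% counts as early and over 60% as late, so it is central; the per cent of the stretch measures something else, the place on the way.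

And the order of the two bonds to H5 along the path? The blind forecast that the two bonds would change together along the path is left without a verdict here. On the shape of the profile, the forecast that the path would run in one stage holds: the path runs in one stage.

Past the transition state, look again at H5-C6 and H5-C5. 73% into the stretch of the path in which the bonds change, the electronic energy at B3LYP-D3(BJ)/def2-SVP in the gas phase stands at 25.3 kcal/mol above the minimum at the reactant end of the path; H5-C6 is 1.13 Å long (bond order 0.82), H5-C5 is 1.79 Å long (0.12). At 73% of that stretch the path is not yet at its end: the energy there lies 21.4 kcal/mol above the minimum at the product end of the path. Then comes a reaction energy that comes to 3.9 kcal/mol between the minima at the two ends of the path, in electronic energy at B3LYP-D3(BJ)/def2-SVP in the gas phase.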